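Take the bonds to be made and broken in `c1ccccc1-c1c(OC[CH:3]=[CH2:2])[c:5]c(Cc2ccccc2)[nH]c1=O>>c1ccccc1Cc1[nH]c(=O)c(-c2ccccc2)c2OC[CH:3][CH2:2][c:5]12`. C2-C5 forms, and it is the one new bond as drawn. No bond breaks. C2-C3 drops to a single bond. In the reactant the radical centre is C5, a carbon of the pyridone ring, and in the product it is C3.

This is a six-membered ring closure by an aryl radical on an allyl group.

What stands around the reacting atoms? C5 has the carbon bearing the benzyl group on one side and the carbon bearing the ether oxygen on the other. That oxygen ties the allyl group to the ring through a methylene group, with C3 next to the methylene and C2 as the terminal carbon. The phenyl group stands on the next ring carbon past the one bearing the oxygen, and the carbonyl carbon lies opposite C5.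

How close do C2 and C5 come at the saddle point? What does the double bond between C2 and C3 look like there? How high does the barrier lie, and where does the step end?

The optimised transition state has C2-C5 at 2.33 Å at the saddle point and C2-C3 at 1.34 Å at the transition state. Beside that stands C2-C3 at 1.32 Å at the start of the path. The other side of the step shows C2-C3 of length 1.48 Å in the path's last minimum and C2-C5 at 1.51 Å in the path's last minimum.

Now the energy of the step. For what comes next, the scale is gas-phase free energy (298 K and 1 atm, Grimme's treatment of low modes), from the path's first minimum. The source of both geometries and energies is a neural network potential, OrbMol v2. In the calculation, this closure has an 8.3 kcal/mol barrier. It comes with a reaction energy of -37.0 kcal/mol between the path's two minima. A single starting conformer stands behind the barrier. The potential was trained to match ωB97M-V with def2-TZVPD.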